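`O=C1CC[N+:3](=[CH2:5])[N-:4]1.CC(=O)N(C)[CH:6]=[CH2:2]>>CC(=O)N(C)[C@@H:6]1[CH2:5][N:3]2CCC(=O)[N:4]2[CH2:2]1`

`O=C1CC[N+:3](=[CH2:5])[N-:4]1.CCC[CH:6]=[CH2:2]>>CCC[C@H:6]1[CH2:5][N:3]2CCC(=O)[N:4]2[CH2:2]1`

Read from left to right, both reactions drawn here are of one class: each is a 1,3-dipolar cycloaddition of an azomethine imine to an alkene.

The acetyl(methyl)amino member and the propyl member start from one and the same azomethine imine, and their bond changes are shared as well. The azomethine imine is a ring of five atoms: a carbonyl carbon, two methylene carbons, N3 and N4, with N3 and N4 bonded to each other. N3 carries the positive charge and a double bond out of the ring to the methylene carbon C5. N4 carries the negative charge and is bonded to the carbonyl carbon. The partner in each case is an alkene with a bare methylene end, C2, and an inner carbon, C6. Two bonds form: C5-C6 and N4-C2. C5-N3 drops to a single bond, and so does C6-C2. The one group that is changed sits directly on C6, an atom that gains a bond. In the acetyl(methyl)amino member, C6 carries a nitrogen that bears a methyl group and an acetyl group. In the propyl member, C6 carries a straight chain of three carbons. Each product has two five-membered rings sharing N3 and N4: the original ring with its carbonyl, and a new ring of N3, C5, C6, C2 and N4.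

The barriers are given at B3LYP-D3(BJ)/def2-SVP, in the gas phase, all of them; both kinds of energy are computed on one set of geometries, optimised at B3LYP-D3(BJ)/def2-SVP, with the harmonic frequencies from there; which barrier is the lower is said only for gaps over 1.0 kcal/mol; the two barriers have the same kind of zero: the separated molecules; the free energies are for 298.15 K, each molecule taken as an ideal gas at 1 atm; two freely moving molecules have become one body at the saddle point, which trades translation and rotation for vibration, and the free energy counts this trade where the electronic energy does not.

The acetyl(methyl)amino member comes to a barrier of 9.9 kcal/mol in electronic energy, the propyl member to one of 7.2 kcal/mol: the propyl member has the lower barrier, by 2.7 kcal/mol.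

In free energy one finds a barrier of 25.0 kcal/mol for the acetyl(methyl)amino member and of 22.1 kcal/mol for the propyl member: the two lie 2.9 kcal/mol apart, and the propyl member has the lower barrier.

From electronic energy to free energy the acetyl(methyl)amino member's barrier moves by +15.1 kcal/mol and the propyl member's by +14.9 kcal/mol; the gap between the two, counted as the propyl member's barrier less the acetyl(methyl)amino member's, changes from -2.7 kcal/mol to -2.9 kcal/mol, by 0.2 kcal/mol.

For the 94 pairs counted in this class, which 113 reactions make up, the median size of a barrier's move is 15.2 kcal/mol, that of a gap's move 0.5 kcal/mol; 1.0 kcal/mol or less is the move of eight gaps in ten; taken over the 63 pairs whose gap is called in electronic energy: the same order in free energy in 57, the other order in none, too close to call in 6; the class's count takes in this pair too.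

When a further pair of the class is taken up, the gap in free energy is estimated as the gap in electronic energy, plus or minus 1.0 kcal/mol in eight cases of ten; a single barrier is another matter: its median move, 15.2 kcal/mol, is at least twice the gap's, 0.5 kcal/mol; these numbers leave aside how near the harmonic treatment comes to the truth.

This pair's gap moves by 0.2 kcal/mol, within the allowance of 1.0 kcal/mol; the order of the two holds, with the propyl member the lower in electronic energy as in free energy.

How often such an estimate holds was counted on some computed cases of the class; for further cases it may hold less often.

Each member's transition state is the endo one; the exo paths are not compared here.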